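Exam question: follow the step `C/[N+:4]([O-:2])=[CH:1]/c1cccc(Cl)c1.C/[CH:6]=[CH:9]\C=O>>C[N:4]1[O:2][C@H:6](C)[C@H:9](C=O)[C@H:1]1c1cccc(Cl)c1` from its reactant end to its product end, and state how high its barrier stands and where its transition state lies.

As drawn, from left to right, this step is a 1,3-dipolar cycloaddition of a nitrone to an alkene.

At the reactant end the two partners are drawn as separate structures. One of them, `C/[N+:4]([O-:2])=[CH:1]/c1cccc(Cl)c1`, has a methyl group on N4, which carries a positive formal charge. N4 is joined to O2, which carries a negative formal charge, and by a double bond to C1. C1 bears one hydrogen and a phenyl ring with a chlorine atom in the meta position. The other partner, `C/[CH:6]=[CH:9]\C=O`, has the double bond C9-C6, with a methyl group on C6 and a formyl group on C9.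

Set these beside the product, `C[N:4]1[O:2][C@H:6](C)[C@H:9](C=O)[C@H:1]1c1cccc(Cl)c1`. Two bonds form: C1-C9 and O2-C6. C1-N4 drops to a single bond, and C9-C6 drops to a single bond. The drawn product has a ring of five atoms. In that ring N4 is bonded to O2 and C1 and keeps its methyl group, C6 keeps its methyl group, C9 keeps the formyl group, and C1 keeps the chlorinated phenyl ring.

The path can now be read through these bonds. Energies are given in electronic energy at B3LYP-D3(BJ)/def2-SVP in the gas phase and a barrier is counted from the complex of the two partners, unless something else is named. The bond orders are of Wiberg's kind, in the IAO basis and the charges are IAO charges.

The atoms to watch are the ends of the two new bonds: C1 with C9, and O2 with C6. 2% into the stretch of the path in which the bonds change, the electronic energy at B3LYP-D3(BJ)/def2-SVP in the gas phase stands at 4.2 kcal/mol above the complex of the two partners; C1-C9 is 2.83 Å long (bond order 0.03), O2-C6 is 2.44 Å long (0.09).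

Where does the transition state lie on this stretch? 52% of the stretch of the path in which the bonds change lies before the transition state.

How high is that saddle point? The calculation gives a barrier of 16.4 kcal/mol at B3LYP-D3(BJ)/def2-SVP in the gas phase, in electronic energy, above the complex of the two partners. Beside it stands a barrier of 17.1 kcal/mol at ωB97M-V/def2-TZVP//B3LYP-D3(BJ)/def2-SVP in the gas phase, in electronic energy, above the complex of the two partners.

The transition state has a ring of five reacting atoms. It is endo, with the formyl group as the reference group, and s-cis, the oxygen of that group lying on the same side of its bond to C9 as the double bond C9-C6.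

How far have the bond changes come at the saddle point? Judged by how far the bond changes have come at the transition state, 45% on average (under 40% early, over 60% late), the transition state is central; the per cent of the stretch says where it lies on the way, which is another measure. Along the path the bonds change in one stage.

Beyond the saddle point, the same two pairs of atoms are the ones to read: C1 with C9, and O2 with C6. 74% into the stretch of the path in which the bonds change, the electronic energy at B3LYP-D3(BJ)/def2-SVP in the gas phase stands at 10.4 kcal/mol above the complex of the two partners; C1-C9 is 2.05 Å long (bond order 0.57), O2-C6 is 1.56 Å long (0.80).

The path goes on beyond the point at 74% of that stretch: the energy there is still 19.7 kcal/mol above the minimum at the product end of the path. In the calculation the step has a reaction energy of -9.3 kcal/mol at B3LYP-D3(BJ)/def2-SVP in the gas phase, in electronic energy, between the minima at the two ends of the path. On the same geometries the more reliable ωB97M-V/def2-TZVP gives this step a reaction energy of -20.1 kcal/mol.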